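Start with what is drawn. The reactant `[H]/N=[CH:5]\[CH2:9][CH2:4][NH:7]N` is a short chain. At one end sits an imine carbon, C5, which carries a hydrogen and is doubly bonded to a nitrogen that bears a hydrogen of its own. C5 is joined to the methylene C9, C9 to the methylene C4, and C4 to the nitrogen N7. N7 carries one hydrogen and an amino group, so this end of the chain is a hydrazine.

The products are `[CH2:9]=[CH2:4]` and `[H]/N=[CH:5]\[NH:7]N`. Reading one side against the other gives the bookkeeping. The two methylene carbons leave as ethylene, and N7 ends up attached directly to the imine carbon. The bond N7-C5 forms. The bond C9-C5 breaks, and so does C4-N7. The bond C4-C9 rises to a double bond. The four atoms C5, C9, C4 and N7 make up the ring of reacting atoms at the transition state. The imine double bond and the nitrogen-nitrogen bond are drawn the same on both sides.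

That leaves the questions a drawing cannot settle. Do the nitrogen's new bond and its old bond change hand in hand, or one after the other? Where on the path does the top lie? How high is it?

Two conventions are needed for reading what comes: the bond orders are of Wiberg's kind, in the IAO basis and the charges are IAO charges. Also, energies are given in electronic energy at B3LYP-D3(BJ)/def2-SVP in the gas phase, unless something else is named, and a barrier is counted from the minimum at the reactant end of the path.

Now walk along the path from the reactant end. At the middle of the stretch the thing to look at is N7, which sits between the carbon it is going to and the carbon it is leaving, and beside it the link from C5 to the chain. In the calculation, at 50% of the stretch of the path in which the bonds change the electronic energy at B3LYP-D3(BJ)/def2-SVP in the gas phase is 66.9 kcal/mol above the minimum at the reactant end of the path, with N7-C5 at 1.59 Å (bond order 0.74), C9-C5 at 2.14 Å (0.50), C4-N7 at 1.56 Å (0.85).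

Where is the top from here? The calculation finds that the transition state lies at 61% of the stretch of the path in which the bonds change. The climb to it comes out as a barrier of 70.5 kcal/mol in electronic energy above the minimum at the reactant end of the path at B3LYP-D3(BJ)/def2-SVP in the gas phase. A second level, applied to the same geometries, gives a barrier of 73.3 kcal/mol in electronic energy above the minimum at the reactant end of the path at ωB97M-V/def2-TZVP//B3LYP-D3(BJ)/def2-SVP in the gas phase.

Beyond the top, look at the two ties that still hold the ethylene unit to the remainder of the molecule, one at C9 and one at C4, and at the contact between N7 and C5. On this side of the path, at 76% of the stretch of the path in which the bonds change the electronic energy at B3LYP-D3(BJ)/def2-SVP in the gas phase is 60.0 kcal/mol above the minimum at the reactant end of the path, with N7-C5 at 1.48 Å (bond order 0.93), C9-C5 at 2.45 Å (0.09), C4-N7 at 1.95 Å (0.27).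

That leaves the question about the two bonds at N7, the one to C5 and the one to C4. On their sequence, the computed bond orders say that along the path C4-N7 lags behind N7-C5.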